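`COc1ccccc1[C@@:5]1(C(F)(F)F)[CH2:6][C:8](=O)[O:2]1`

Trust only the drawing at the outset. C5 carries a trifluoromethyl group, an aryl ring with an ortho methoxy group, and the ring oxygen O2. Next to C5 stands C6, a methylene carbon, and C6 is joined to C8, the carbonyl carbon, which is bonded to O2. The reaction as drawn is `COc1ccccc1[C@@:5]1(C(F)(F)F)[CH2:6][C:8](=O)[O:2]1>>COc1ccccc1[C:5](C(F)(F)F)=[O:2].O=[C:8]=[CH2:6]`. The reactant holds one four-membered ring beside its aryl ring. Two bonds break, C6-C5 and O2-C8, and no bond forms. C5-O2 rises to a double bond and C6-C8 rises to a double bond.

The step drawn here, read from left to right, is a [2+2] cycloreversion of a beta-lactone to a ketene and a carbonyl compound.

What might a reader claim from this drawing, before any number? The forecaster reasoned that the aryl ring would support a cation at C5 once C6-C5 stretched. The forecaster expected an enolate-like carbon at C6. The forecaster judged that stretching O2-C8 would leave a far less stabilised acylium and alkoxide pair. The forecaster concluded that C6-C5 would break clearly ahead of O2-C8. The forecaster pictured a path in two stages, with O2-C8 breaking in a zwitterion-like second stage. The forecaster assumed an endothermic step, and it reasoned that such a step should have a late transition state. The forecaster reasoned that the aryl ring would lower the barrier and that the trifluoromethyl group would work against it.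

Claims are cheap, so on to the calculation. What follows is electronic energy at B3LYP-D3(BJ)/def2-SVP in the gas phase wherever nothing else is named, with each barrier counted from the minimum at the reactant end of the path. Charges are IAO charges and bond orders are Wiberg bond orders in the IAO basis.

Look at the two ring bonds, C6-C5 and O2-C8: how long are they at the opening point of the stretch? At 2% of the stretch of the path in which the bonds change the electronic energy at B3LYP-D3(BJ)/def2-SVP in the gas phase is 20.4 kcal/mol above the minimum at the reactant end of the path, with C6-C5 at 1.64 Å (bond order 0.92), O2-C8 at 1.40 Å (0.95).

How much of C6-C5 is left further along, and what has O2-C8 given up by then? At 49% of that stretch the energy is 53.5 kcal/mol, with C6-C5 at 2.29 Å (bond order 0.45), O2-C8 at 1.54 Å (0.71).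

The point at 49% of that stretch is not the path's end: its energy stands 25.2 kcal/mol above the minimum at the product end of the path. The calculation gives a reaction energy of 28.3 kcal/mol in electronic energy between the minima at the two ends of the path at B3LYP-D3(BJ)/def2-SVP in the gas phase.

Where, then, does the transition state lie? The transition state lies at 59% of the stretch of the path in which the bonds change. As for its place on the path, the blind forecast that the transition state would be late does not hold: judged by how far the bond changes have come, the transition state is central.

How high is that saddle point above the four-membered ring? The calculation finds a barrier in electronic energy above the minimum at the reactant end of the path at B3LYP-D3(BJ)/def2-SVP in the gas phase that comes to 55.1 kcal/mol. Beside it stands a barrier in electronic energy above the minimum at the reactant end of the path at ωB97M-V/def2-TZVP//B3LYP-D3(BJ)/def2-SVP in the gas phase that comes to 62.8 kcal/mol. The blind forecast of 44.0 kcal/mol for the barrier in electronic energy above the minimum at the reactant end of the path at B3LYP-D3(BJ)/def2-SVP in the gas phase came out 11.1 kcal/mol too low.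

Do C6-C5 and O2-C8 change together or one after the other? The blind forecast that C6-C5 would change before O2-C8 along the path has the numbers leaning in its favour: they put C6-C5 ahead, though not by enough on every measure for a firm call.

How far along the stretch does each bond reach its own midpoint? C6-C5 is half changed at 47% of the stretch of the path in which the bonds change, and O2-C8 is half changed at 62% of that stretch.

In how many stages does the path run, then? The blind forecast that the path would run in two stages does not hold: along the path the bonds change in one stage.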